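`COc1ccc([S@:9](=[O:7])[S:8][CH3:5])cc1`

What becomes of the bonds H5-O7, H5-C5 and S8-S9 in the step `COc1ccc([S@:9](=[O:7])[S:8][CH3:5])cc1>>COc1ccc([S:9][OH:7])cc1.[S:8]=[CH2:5]`? The step drawn here, read from left to right, is a syn elimination of a thiosulfinate over five centres, giving a thiocarbonyl compound and a sulfenic acid. H5-O7 forms, while H5-C5 and S8-S9 break. C5-S8 rises to a double bond. H5 passes from C5 to O7, and S8 leaves S9 with C5 attached. The reactant is a thiosulfinate built on a benzene ring with two substituents para to each other: a methoxy group and S9. S9 is drawn as a stereocentre with three partners: a ring carbon, O7 on a double bond, and S8. S8 has two neighbours, S9 and C5. C5 is a methyl carbon, carrying H5 and two further hydrogens and bonded to no other carbon. Two molecules stand on the product side. The sulfenic acid `COc1ccc([S:9][OH:7])cc1` has S9 drawn with single bonds to the ring carbon and to O7, and O7 carries the former H5 as its hydroxyl hydrogen. S9 bears no stereo mark in this product. The thiocarbonyl compound `[CH2:5]=[S:8]` consists of C5 and S8 alone: C5 carries two hydrogens, and S8 has no partner apart from C5. Reaction energies are differences between the separate, relaxed molecules of the two sides; the energies are electronic, in the gas phase; both levels are run on one set of geometries, from B3LYP-D3(BJ)/def2-SVP. At B3LYP-D3(BJ)/def2-SVP this step's reaction energy is 22.5 kcal/mol; at B3LYP-D3(BJ)/def2-TZVP it is 30.7 kcal/mol, a shift of +8.2 kcal/mol. In this class, with 83 steps counted, the median shift is +7.1 kcal/mol, with eight of ten between +5.6 kcal/mol and +8.2 kcal/mol; this step, one of those counted, lies at the upper end of that span. Given a further step of the class, the reaction energy at B3LYP-D3(BJ)/def2-TZVP is estimated as the one at B3LYP-D3(BJ)/def2-SVP plus 7.1 kcal/mol; the margin is 1.5 kcal/mol, that span's farthest reach from its median; the margin tells how well the one level can stand in for the other in this class, not how accurate either is. On this step: 22.5 kcal/mol plus 7.1 kcal/mol gives 29.6 kcal/mol; the value computed at B3LYP-D3(BJ)/def2-TZVP is 30.7 kcal/mol, a gap of 1.1 kcal/mol, inside the margin.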